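What can be trusted before any energy is named? The structures can. The reaction as drawn is `Fc1ccc([C:7]#[N+:6][O-:4])cc1.C1CC1[C:3]#[CH:5]>>Fc1ccc(-[c:7]2[n:6][o:4][cH:5][c:3]2C2CC2)cc1`. On the left, C7 carries a phenyl ring with fluorine in the para position, and C7 is joined by a triple bond to N6. N6 bears a positive formal charge and holds O4, which bears a negative one. On the other partner, C3 carries a cyclopropyl group and C5 carries a hydrogen, at the end of the carbon-carbon triple bond. Reading the product, C7-C3 and O4-C5 are the new bonds. They close a five-membered ring in which the aryl group stands on C7, the cyclopropyl group on C3 and the hydrogen on C5. As drawn, from left to right, this step is a 1,3-dipolar cycloaddition of a nitrile oxide to an alkyne.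

What has to be known next is where the computed structures come from. The saddle point, where the reacting atoms form a ring of five atoms, and the minima on both sides were optimised at B3LYP-D3(BJ)/def2-SVP in the gas phase. Every other level here is a single point on those same structures.

Several questions stay open. How high is the barrier at the level of the optimisation? What do other levels give for this same saddle point? What becomes of the reaction energy? And how far does each barrier stand from the first one?

What follows is electronic energy at B3LYP-D3(BJ)/def2-SVP in the gas phase wherever nothing else is named, with each barrier counted from the separated molecules. The climb to the saddle point comes out as a barrier of 11.8 kcal/mol at B3LYP-D3(BJ)/def2-SVP in the gas phase, in electronic energy, above the separated molecules.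

Is that number tied to the choice of level? Each change has to be checked by itself. One single point leaves the dispersion term out and takes another basis set. On it, the calculation has a barrier of 17.4 kcal/mol at B3LYP/6-31G(d)//B3LYP-D3(BJ)/def2-SVP in the gas phase, in electronic energy, above the separated molecules. With the dispersion term back in place on that basis set, the same saddle point carries a barrier of 9.8 kcal/mol at B3LYP-D3(BJ)/6-31G(d)//B3LYP-D3(BJ)/def2-SVP in the gas phase, in electronic energy, above the separated molecules. A change of functional on the basis set of the optimisation brings a barrier of 12.1 kcal/mol at PBE0-D3(BJ)/def2-SVP//B3LYP-D3(BJ)/def2-SVP in the gas phase, in electronic energy, above the separated molecules.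

Now the two ends of the step. The relaxed molecules at the level of the optimisation give a -79.0 kcal/mol reaction energy at B3LYP-D3(BJ)/def2-SVP in the gas phase, in electronic energy, between the separate, relaxed molecules of the two sides. The first single point gives a -75.1 kcal/mol reaction energy at B3LYP/6-31G(d)//B3LYP-D3(BJ)/def2-SVP in the gas phase, in electronic energy, between the separate, relaxed molecules of the two sides. The second single point gives a -82.7 kcal/mol reaction energy at B3LYP-D3(BJ)/6-31G(d)//B3LYP-D3(BJ)/def2-SVP in the gas phase, in electronic energy, between the separate, relaxed molecules of the two sides. The remaining level gives a -86.8 kcal/mol reaction energy at PBE0-D3(BJ)/def2-SVP//B3LYP-D3(BJ)/def2-SVP in the gas phase, in electronic energy, between the separate, relaxed molecules of the two sides.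

What remains is the size of each shift in the barrier, taken in the same sequence. In electronic energy in the gas phase, the change from B3LYP-D3(BJ)/def2-SVP to B3LYP/6-31G(d)//B3LYP-D3(BJ)/def2-SVP raises the barrier, counted from the separated molecules, by 5.6 kcal/mol. The next case restores the dispersion term. In electronic energy in the gas phase, the change from B3LYP-D3(BJ)/def2-SVP to B3LYP-D3(BJ)/6-31G(d)//B3LYP-D3(BJ)/def2-SVP lowers the barrier, counted from the separated molecules, by 2.0 kcal/mol. The last case changes the functional alone. In electronic energy in the gas phase, the change from B3LYP-D3(BJ)/def2-SVP to PBE0-D3(BJ)/def2-SVP//B3LYP-D3(BJ)/def2-SVP moves the barrier, counted from the separated molecules, by 0.3 kcal/mol, which counts as about the same.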